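What can be trusted before any calculation? Only the drawing. The azide `CC[N:2]=[N+:6]=[N-:4]` is a chain of three nitrogens: N2 bears an ethyl group, N6 stands in the middle with a formal positive charge, and N4 is the bare terminal atom with a formal negative charge. The alkene `[CH2:8]=[C:5](C)CC` has a double bond with two unlike ends: C5 carries a methyl and an ethyl group, and C8 is a methylene end with no carbon substituent at all.

Which atoms can join? Each end of the azide chain must bond to one end of the double bond, and there are two ways to do that. One way is `CC[N:2]=[N+:6]=[N-:4].CC[C:5](C)=[CH2:8]>>CC[N:2]1[N:6]=[N:4][CH2:8][C@@:5]1(C)CC`: N2-C5 and N4-C8 form, and the product `CC[N:2]1[N:6]=[N:4][CH2:8][C@@:5]1(C)CC` has a five-membered ring with C5 on the substituted nitrogen N2. The other way is `CC[N:2]=[N+:6]=[N-:4].CC[C:5](C)=[CH2:8]>>CC[N:2]1[N:6]=[N:4][C@@:5](C)(CC)[CH2:8]1`: N2-C8 and N4-C5 form, and the product `CC[N:2]1[CH2:8][C@:5](C)(CC)[N:4]=[N:6]1` again has a five-membered ring, now with C5 on the terminal nitrogen N4. On either path two bonds form, C5-C8 drops to a single bond, and N2-N6 drops to a single bond. The two routes go by the names substituted carbon at substituted nitrogen path and substituted carbon at terminal nitrogen path.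

What might the structures alone say about the barriers? The forecaster mistook N4 for the nucleophilic end of the azide, which is in fact the substituted nitrogen N2. It expected the alkene's highest occupied orbital to be concentrated on C8. Joining N4 to C8 should leave a partial positive charge on C5, where the methyl and ethyl groups could stabilise it. The reverse pairing would put that charge on the bare C8 with nothing to stabilise it. The forecaster expected that the substituted carbon at substituted nitrogen path would have the lower barrier.

Unless something else is named, an energy here is an electronic energy at ωB97M-V/def2-TZVP on geometries from B3LYP-D3(BJ)/def2-SVP in the gas phase, and a barrier is counted from the separated molecules. On the two barriers themselves, the blind forecast that the substituted carbon at substituted nitrogen path would have the lower barrier does not hold: the barrier in electronic energy above the separated molecules at ωB97M-V/def2-TZVP//B3LYP-D3(BJ)/def2-SVP in the gas phase on the substituted carbon at terminal nitrogen path, 21.5 kcal/mol, and that on the substituted carbon at substituted nitrogen path, 20.9 kcal/mol, are about the same.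

A sceptic next wants the structures behind those two barriers. At each transition state the reacting atoms form a ring of five atoms, and the question is how far apart the new partners still stand. One saddle point shows N2-C5 at 2.20 Å and N4-C8 at 2.12 Å at the transition state of the substituted carbon at substituted nitrogen path. Set side by side, N4-C8 at the transition state of the substituted carbon at substituted nitrogen path, 2.12 Å, is shorter than N2-C5, 2.20 Å. On the rival path the saddle point shows N2-C8 at 2.16 Å and N4-C5 at 2.18 Å at the transition state of the substituted carbon at terminal nitrogen path. Set side by side, N2-C8 at the transition state of the substituted carbon at terminal nitrogen path, 2.16 Å, and N4-C5, 2.18 Å, are about the same.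

Lengths are one measure of a new bond; bond order is another, and the bond orders are of Wiberg's kind, in the IAO basis, at B3LYP-D3(BJ)/def2-SVP. N2-C5 has made 30% of its change in bond order at the transition state of the substituted carbon at substituted nitrogen path, and N4-C8 has made 38% of its change in bond order. N2-C8 has made 34% of its change in bond order at the transition state of the substituted carbon at terminal nitrogen path, and N4-C5 has made 34% of its change in bond order. Where on the way from reactants to product do these saddle points stand? The transition state is early in both paths.

Can the two barriers be told apart, then? The barrier in electronic energy above the separated molecules at ωB97M-V/def2-TZVP//B3LYP-D3(BJ)/def2-SVP in the gas phase of the substituted carbon at substituted nitrogen path and that of the substituted carbon at terminal nitrogen path lie 0.6 kcal/mol apart, which counts as about the same. On the choice between the routes, the substituted carbon at substituted nitrogen path and the substituted carbon at terminal nitrogen path lie too close to name a winner.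

And the two ring products? The reaction energy in electronic energy between the separate, relaxed molecules of the two sides at ωB97M-V/def2-TZVP//B3LYP-D3(BJ)/def2-SVP in the gas phase on the substituted carbon at terminal nitrogen path, -32.0 kcal/mol, is lower than that on the substituted carbon at substituted nitrogen path, -30.8 kcal/mol.

One more question remains for a sceptic: does the comparison of barriers rest on a single level of theory? The barrier in electronic energy above the separated molecules at B3LYP-D3(BJ)/def2-SVP in the gas phase on the substituted carbon at terminal nitrogen path, 15.3 kcal/mol, and that on the substituted carbon at substituted nitrogen path, 14.3 kcal/mol, are about the same.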